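`CC(C)(C)[C:2]([CH:7]=[CH2:4])=[CH2:8].N#C[C:9]#[CH:6]>>CC(C)(C)[C:2]1=[CH:7][CH2:4][C:9](C#N)=[CH:6][CH2:8]1`

`C[C:2]([CH:7]=[CH2:4])=[CH2:8].N#C[C:9]#[CH:6]>>C[C:2]1=[CH:7][CH2:4][C:9](C#N)=[CH:6][CH2:8]1`

Each of the two reactions drawn here, read from left to right, is a Diels-Alder reaction with an alkyne as the dienophile.

The alkyne is the same in the tert-butyl member and in the methyl member: a carbon-carbon triple bond, C9-C6, with a cyano group on C9 and a hydrogen on C6. The diene chain is also the same: four carbons in a row, with a double bond between C8 and C2, a single bond between C2 and C7, and a double bond between C7 and C4. The two ends of that chain, C4 and C8, each carry two hydrogens. In both members two bonds form, C4-C9 and C8-C6, and these close the ring. The bonds already present all stay in place. C2-C8 drops to a single bond. C4-C7 drops to a single bond. C7-C2 rises to a double bond. C9-C6 drops to a double bond. The one group that differs sits on C2: a tert-butyl group in the tert-butyl member, a methyl group in the methyl member. C2 is an inner carbon of the diene and forms no new bond itself; it stands directly next to C8, which bonds to C6. Each product is a six-membered ring of C2, C7, C4, C9, C6 and C8, with double bonds at C7-C2 and C9-C6, the cyano group on C9 and the varied group on C2.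

Both members' barriers are counted from the separated molecules; a gap is called only where it is larger than 1.0 kcal/mol; the kind of energy and the level stay the same throughout: electronic energy, at B3LYP-D3(BJ)/def2-SVP; each structure is the one optimised in the gas phase, with the solvent model added by a single-point calculation.

In the gas phase one finds a barrier of 10.3 kcal/mol for the tert-butyl member and of 13.3 kcal/mol for the methyl member, a gap of 3.0 kcal/mol with the tert-butyl member as the lower.

The tert-butyl member comes to a barrier of 9.2 kcal/mol in a conductor-like polarizable continuum model of acetonitrile, the methyl member to one of 12.3 kcal/mol; the gap is 3.1 kcal/mol, and the lower barrier is the tert-butyl member's.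

From the gas phase to the conductor-like model of acetonitrile the tert-butyl member's barrier moves by -1.1 kcal/mol and the methyl member's by -1.0 kcal/mol; the gap, the methyl member's barrier less the tert-butyl member's, goes from +3.0 kcal/mol to +3.1 kcal/mol: a move of 0.1 kcal/mol.

Taking the counted pairs of the class together, 195 pairs of 214 reactions, barriers move by 0.7 kcal/mol in the median, gaps by 0.5 kcal/mol, each taken without its sign; in eight of ten pairs the gap moves by 0.9 kcal/mol at most; of the 122 pairs with a called gap in the gas phase the order is the same in the conductor-like model of acetonitrile for 108, the other way round for none and too close to call for 14; this pair is among those counted.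

When a further pair of the class is taken up, the gap in the gas phase carries over to the conductor-like model of acetonitrile as it is, within 0.9 kcal/mol in eight cases of ten; a single barrier moves further, though by less than twice as much: 0.7 kcal/mol in the median against 0.5 kcal/mol; how true the continuum model is lies outside these numbers.

The gap of this pair moves by 0.1 kcal/mol, which lies within the 0.9 kcal/mol that covers eight cases of ten; and the order stands: the lower barrier is the tert-butyl member's in the gas phase and in the conductor-like model of acetonitrile.

How often such an estimate holds was counted on some computed cases of the class; for further cases it may hold less often.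

Outside that comparison, on the same geometries, the more reliable ωB97M-V/def2-TZVP gives gas-phase barriers of 17.6 kcal/mol for the tert-butyl member and 19.9 kcal/mol for the methyl member.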